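Let us start with what is drawn. The reactant `c1cc([C@@H:4]([CH2:1][CH:9]=[CH2:2])[CH:3]=[CH2:6])co1` has C4 as its hub: C4 carries the furan ring, the vinyl group made of C3 and C6, and the allyl chain that runs from C1 through C9 to C2. So two terminal alkenes are joined through the saturated pair C1 and C4. In the product `c1cc(/[CH:4]=[CH:3]\[CH2:6][CH2:2][CH:9]=[CH2:1])co1` the furan ring sits directly on an alkene carbon, and the chain still ends in a terminal alkene.

Reading one drawing against the other, C2-C6 forms and C1-C4 breaks. C4-C3 rises to a double bond and C9-C1 rises to a double bond. C2-C9 drops to a single bond and C3-C6 drops to a single bond. At the transition state the reacting atoms form a ring of six atoms, and its shape is boat.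

What would one expect from the structures alone? The forecaster reasoned that a boat should cost more than the chair of the parent diene, because the two allyl parts would stand eclipsed over each other. It thought that the furan ring on C4 should give some of this back, since it could spread out the radical character that would develop there. The forecaster mistakenly pictured the cis alkene as the natural outcome of a boat path, so that no extra penalty was expected from the ring; in fact a boat can give either geometry, and the cis alkene needs the furan ring in the more crowded pseudo-axial position. For the reaction energy, the forecaster argued that the new alkene next to the furan ring should stabilise the product, and it thought that the cis arrangement would return part of that gain.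

Now we need energies, and a convention for them: what follows is electronic energy at ωB97M-V/def2-TZVP on geometries from B3LYP-D3(BJ)/def2-SVP in the gas phase wherever nothing else is named, with each barrier counted from the reactant at its lowest located minimum. For this saddle point the calculation finds a barrier in electronic energy above the reactant at its lowest located minimum at ωB97M-V/def2-TZVP//B3LYP-D3(BJ)/def2-SVP in the gas phase that comes to 46.7 kcal/mol. On the height of the barrier, the blind forecast of 38.0 kcal/mol for the barrier in electronic energy above the reactant at its lowest located minimum at ωB97M-V/def2-TZVP//B3LYP-D3(BJ)/def2-SVP in the gas phase came out 8.7 kcal/mol too low. Across the whole step we have a reaction energy of -2.7 kcal/mol in electronic energy between the separate, relaxed molecules of the two sides at ωB97M-V/def2-TZVP//B3LYP-D3(BJ)/def2-SVP in the gas phase. The blind forecast of -4.0 kcal/mol for the reaction energy in electronic energy between the separate, relaxed molecules of the two sides at ωB97M-V/def2-TZVP//B3LYP-D3(BJ)/def2-SVP in the gas phase came out 1.3 kcal/mol too low, which counts as a hit.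

From where do we count? With the other starting point, the same saddle point shows a barrier in electronic energy above the minimum at the reactant end of the path at ωB97M-V/def2-TZVP//B3LYP-D3(BJ)/def2-SVP in the gas phase that comes to 45.9 kcal/mol.

Next we keep the geometries and change the level: on the geometries optimised at B3LYP-D3(BJ)/def2-SVP, the saddle point's and those of the minima on both sides, the barrier in electronic energy above the reactant at its lowest located minimum in the gas phase comes to 37.1 kcal/mol at B3LYP-D3(BJ)/def2-SVP, 37.0 kcal/mol at B3LYP-D3(BJ)/6-31G(d), 36.6 kcal/mol at B3LYP-D3(BJ)/def2-TZVP, 43.9 kcal/mol at M06-2X/def2-TZVP and 46.7 kcal/mol at ωB97M-V/def2-TZVP. Against the geometry's own level, in electronic energy in the gas phase, the change from B3LYP-D3(BJ)/def2-SVP to M06-2X/def2-TZVP//B3LYP-D3(BJ)/def2-SVP raises the barrier, counted from the reactant at its lowest located minimum, by 6.8 kcal/mol. For the basis set alone, in electronic energy in the gas phase, the change from B3LYP-D3(BJ)/def2-SVP to B3LYP-D3(BJ)/def2-TZVP//B3LYP-D3(BJ)/def2-SVP moves the barrier, counted from the reactant at its lowest located minimum, by 0.5 kcal/mol, which counts as about the same.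

The medium comes at the end. For acetonitrile, going from the gas phase to the SMD (solvation model based on density) continuum model of acetonitrile at B3LYP-D3(BJ)/def2-SVP, in electronic energy, moves the barrier, counted from the reactant at its lowest located minimum, by 0.2 kcal/mol, which counts as about the same. And for toluene, going from the gas phase to the SMD (solvation model based on density) continuum model of toluene at B3LYP-D3(BJ)/def2-SVP, in electronic energy, moves the barrier, counted from the reactant at its lowest located minimum, by 0.3 kcal/mol, which counts as about the same.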